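`C[Si:3](C)(C)[N:7]1C[C@H](C2CC2)[C:5]1=[O:8]`

Si3-O8 is the bond to be made and Si3-N7 the bond to be broken in the step `C[Si:3](C)(C)[N:7]1C[C@H](C2CC2)[C:5]1=[O:8]>>C[Si:3](C)(C)[O:8][C:5]1=[N:7]C[C@@H]1C1CC1`. On the left, a trimethylsilyl group stands on N7. That nitrogen belongs to a four-membered ring that also holds C5, a methylene carbon and a ring carbon bearing a cyclopropyl group, and C5 carries O8 as a carbonyl oxygen. On the right, the silicon stands on O8 and the ring still has four members. Both N7 and O8 are bonded to C5, so the silicon passes between two neighbours of one carbon. As drawn, N7-C5 rises to a double bond and C5-O8 drops to a single bond. The step drawn here, read from left to right, is a 1,3-shift of a silyl group from nitrogen to oxygen.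

The saddle point of this step and the minima on both sides were optimised at B3LYP-D3(BJ)/def2-SVP, the geometry's own level. Every other level named here is a single point on those geometries. How high is the barrier to carrying the silicon from N7 to O8? How far does the number differ when the basis set changes under one functional, and when the functional changes too? What separates the two sides of the drawing? For the numbers that come now, the level is B3LYP-D3(BJ)/def2-SVP in the gas phase and the energies are given in electronic energy, unless something else is named; a barrier is counted from the reactant at its lowest located minimum.

Take the shifts in turn, beginning with a change of basis set alone: going from B3LYP-D3(BJ)/def2-SVP to B3LYP-D3(BJ)/6-31G(d)//B3LYP-D3(BJ)/def2-SVP, in electronic energy in the gas phase, lowers the barrier, counted from the reactant at its lowest located minimum, by 1.4 kcal/mol. Next the basis set stays and the functional changes: going from B3LYP-D3(BJ)/def2-SVP to PBE0-D3(BJ)/def2-SVP//B3LYP-D3(BJ)/def2-SVP, in electronic energy in the gas phase, lowers the barrier, counted from the reactant at its lowest located minimum, by 1.2 kcal/mol. The third level changes both functional and basis set: going from B3LYP-D3(BJ)/def2-SVP to PBE0-D3(BJ)/def2-TZVP//B3LYP-D3(BJ)/def2-SVP, in electronic energy in the gas phase, lowers the barrier, counted from the reactant at its lowest located minimum, by 2.3 kcal/mol.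

Now the barriers themselves, beginning with the geometry's own level. The passage of the silicon from N7 to O8 has a barrier in electronic energy above the reactant at its lowest located minimum at B3LYP-D3(BJ)/def2-SVP in the gas phase that comes to 38.6 kcal/mol. The first single-point level yields a barrier in electronic energy above the reactant at its lowest located minimum at B3LYP-D3(BJ)/6-31G(d)//B3LYP-D3(BJ)/def2-SVP in the gas phase that comes to 37.2 kcal/mol. The second brings a barrier in electronic energy above the reactant at its lowest located minimum at PBE0-D3(BJ)/def2-SVP//B3LYP-D3(BJ)/def2-SVP in the gas phase that comes to 37.4 kcal/mol. The third gives a barrier in electronic energy above the reactant at its lowest located minimum at PBE0-D3(BJ)/def2-TZVP//B3LYP-D3(BJ)/def2-SVP in the gas phase that comes to 36.4 kcal/mol.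

There remain the two ends of the step, taken in the same order of levels. Read from left to right, the step has a reaction energy in electronic energy between the separate, relaxed molecules of the two sides at B3LYP-D3(BJ)/def2-SVP in the gas phase that comes to 12.6 kcal/mol. Next in the order stands a reaction energy in electronic energy between the separate, relaxed molecules of the two sides at B3LYP-D3(BJ)/6-31G(d)//B3LYP-D3(BJ)/def2-SVP in the gas phase that comes to 10.9 kcal/mol. Then come a reaction energy in electronic energy between the separate, relaxed molecules of the two sides at PBE0-D3(BJ)/def2-SVP//B3LYP-D3(BJ)/def2-SVP in the gas phase that comes to 13.2 kcal/mol and a reaction energy in electronic energy between the separate, relaxed molecules of the two sides at PBE0-D3(BJ)/def2-TZVP//B3LYP-D3(BJ)/def2-SVP in the gas phase that comes to 10.8 kcal/mol.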